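`O=[C:5]1[CH2:8][CH2:7][C@@H:2]1F`

Fluorine sits on C2 of the reactant `O=[C:5]1[CH2:8][CH2:7][C@@H:2]1F`, and C2 also carries one hydrogen. On one side C2 is bonded to the carbonyl carbon C5, and on the other to the methylene carbon C7. The carbonyl oxygen stands on C5, which carries no hydrogen. The other ring neighbour of C5 is the methylene carbon C8, and C8 is in turn bonded to C7. The fluorine-bearing carbon is therefore directly next to the carbonyl carbon, and the two methylene groups lie side by side on the opposite edge of the ring. The molecule is a four-membered carbocyclic ketone with a single fluorine substituent. C2 is its one stereocentre as drawn.

The reaction `O=[C:5]1[CH2:8][CH2:7][C@@H:2]1F>>O=[C:5]=[CH2:8].F[CH:2]=[CH2:7]` takes this ring apart into two molecules. In one step, C8-C7 breaks and C2-C5 breaks, while C8-C5 rises to a double bond and C7-C2 rises to a double bond. One product is ketene `O=[C:5]=[CH2:8]`, in which C5 keeps the oxygen and C8 keeps its two hydrogens. The other product is fluoroethene `F[CH:2]=[CH2:7]`, in which fluorine stays on C2 beside its one hydrogen and C7 is the methylene end. Each product thus carries one of the two methylene groups of the ring as a terminal carbon. The oxygen ends up in the ketene and the fluorine in the fluoroethene. All atoms of the reactant are shared out between these two products: four carbons, one oxygen, one fluorine and five hydrogens. Each product is a chain of two carbons with its substituents, and C2 is now a carbon of a double bond in a molecule with no stereocentre.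

32 reactions that we have computed ourselves make up a card of this reaction's class: each, as drawn, a [2+2] cycloreversion of a cyclobutanone to a ketene and an alkene, each with a path that joins its two ends; all of them start from a 2-substituted cyclobutanone or a 3-substituted cyclobutanone. At ωB97M-V/def2-TZVP//B3LYP-D3(BJ)/def2-SVP in the gas phase, all energies are electronic; a barrier counts from the minimum at the reactant end of the path. From 49.3 kcal/mol to 58.6 kcal/mol run the middle eight tenths of the card's barriers; the median of all is 55.2 kcal/mol. Tried on its own members, each left out in turn, the median of the others misses the calculated barrier by 3.6 kcal/mol on the mean; 41% of these estimates lie within two kcal/mol. For this reaction the estimate, the median of the other members, is 55.1 kcal/mol. The calculation gives a barrier of 57.0 kcal/mol. Against the card's middle eight tenths this barrier lies inside the span. The estimate is 1.9 kcal/mol too low; this miss is smaller than the card's mean error, 3.6 kcal/mol. At the saddle point, for C8-C7 eight of ten of the card's reactions have 2.46 Å to 2.65 Å, the card estimates 2.58 Å, and the calculation gives 2.48 Å; for C2-C5 eight of ten of the card's reactions have 1.68 Å to 1.81 Å, the card estimates 1.73 Å, and the calculation gives 1.75 Å. Judged by how far the bond changes have come, the transition state is central.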